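Which bonds change between the labelled atoms when the phenyl-bearing ketene reacts with the ethoxy-bearing alkyne, how high is the barrier of this step, and what margin belongs on a further reaction of the same class?

In `c1ccc([C:3]([CH:5]=[C:1]=[O:2])=[O:4])cc1.CCO[C:10]#[CH:8]>>CCO[c:10]1[o:4][c:3](-c2ccccc2)[cH:5][c:1](=[O:2])[cH:8]1`, C3 carries the phenyl ring and is doubly bonded to O4, and its neighbour C5 carries one hydrogen and is doubly bonded to C1, which in turn is doubly bonded to O2. In the other molecule a triple bond joins C10 and C8: C10 carries the ethoxy group through that group's oxygen, and C8 is the terminal carbon, with one hydrogen.

As drawn, from left to right, this step is a [4+2] cycloaddition of an alpha-oxoketene with an alkyne to a 4H-pyran-4-one.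

The atoms O4, C3, C5 and C1 form an unbranched chain of four in the ketene molecule, and the alkyne supplies the two atoms C10 and C8. Every atom of both molecules stays in the product. Two bonds form, and each joins one molecule to the other. O4-C10 is the new bond at the oxygen end of the chain, linking that oxygen to the ethoxy-bearing carbon. C1-C8 is the new bond at the carbon end, linking C1 to the terminal carbon of the alkyne. Within the chain, O4-C3 drops to a single bond. C5-C1 also drops to a single bond. C3-C5 rises to a double bond. C10-C8, a triple bond in the alkyne, is drawn as a double bond in the product.

The product has one new six-membered ring, with one oxygen among its ring atoms. In that ring O4 links C3, which still carries the phenyl ring, to C10, which still carries the ethoxy group, while C1 bears O2 as a carbonyl oxygen and C5 and C8 each bear their hydrogen.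

B3LYP-D3(BJ)/def2-SVP for energies, geometries and harmonic frequencies alike, ideal gases at 298.15 K and 1 atm each; in this class two molecules meet at the saddle point, and barriers count from the separated molecules. From electronic to Gibbs free energy a barrier adds three changes: zero-point energy, thermal enthalpy, and entropy times minus the temperature. 2.1 kcal/mol in electronic energy, 15.6 kcal/mol in free energy: a correction of +13.5 kcal/mol. Two molecules become one unit at the saddle point, so free motion turns into vibration: the entropy term alone comes to +13.1 kcal/mol. 239 reactions of the class are counted: their median correction is +12.7 kcal/mol, and four of five run from +11.4 kcal/mol to +13.9 kcal/mol; here it lies inside that range. Among these reactions a correction of +12.7 kcal/mol brought the electronic barrier to the one in free energy, within a margin of 1.3 kcal/mol, in at least four cases in five. This reaction's own sum, 14.8 kcal/mol, misses the computed 15.6 kcal/mol by 0.8 kcal/mol: inside the margin.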